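`C[CH:5]=[N+:2]=[N-:8].c1coc(C[C:1]#[CH:9])n1`

Let us start with what sits on the reacting atoms. On the diazo side, C5 carries a methyl group and a hydrogen, N2 stands between C5 and N8, and N8 ends the chain. On the alkyne side, C9 carries a hydrogen, and C1 carries a methylene group that links it to an oxazole ring. We write the step down as drawn: `C[CH:5]=[N+:2]=[N-:8].c1coc(C[C:1]#[CH:9])n1>>C[C@H:5]1[N:2]=[N:8][C:1](Cc2ncco2)=[CH:9]1`. As drawn, from left to right, this step is a 1,3-dipolar cycloaddition of a diazo compound to an alkyne. Two bonds form, C5-C9 and N8-C1. C5-N2 drops to a single bond, and C1-C9 drops from a triple to a double bond. The product ring has five atoms.

What can we say from the drawing alone? The forecaster reasoned that the methyl group on C5 should make the dipole a better nucleophile and trim the barrier. The forecaster expected the alkyl branch on C1 to make the alkyne a poorer acceptor. It thought the oxazole ring would be a spectator because a methylene group separates it from the alkyne. For the whole step, the forecaster reasoned that two pi bonds would become two sigma bonds. The second pi bond of a triple bond was thought to be weak, so the step should run downhill.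

How high is the climb, then? Unless something else is named, an energy here is an electronic energy at ωB97M-V/def2-TZVP on geometries from B3LYP-D3(BJ)/def2-SVP in the gas phase and a barrier is counted from the separated molecules. The calculation gives a barrier of 13.3 kcal/mol above the separated molecules, in electronic energy at ωB97M-V/def2-TZVP//B3LYP-D3(BJ)/def2-SVP in the gas phase. The blind forecast of 17.0 kcal/mol for the barrier in electronic energy above the separated molecules at ωB97M-V/def2-TZVP//B3LYP-D3(BJ)/def2-SVP in the gas phase proved 3.7 kcal/mol too high.

Now we ask where the count starts. The two partners also form a complex at the reactant end of the path, and from that minimum we read a barrier of 17.2 kcal/mol above the complex of the two partners, in electronic energy at ωB97M-V/def2-TZVP//B3LYP-D3(BJ)/def2-SVP in the gas phase. Next comes the gap between the two starting points. Counted from the complex of the two partners the barrier in electronic energy at B3LYP-D3(BJ)/def2-SVP in the gas phase is 6.2 kcal/mol higher than counted from the separated molecules. The depth of the complex is no sharp number here: in a double-zeta basis close partners borrow each other's basis functions, and that lowers both the complex and the transition state by a few kcal/mol against the separated molecules.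

We now keep the structures and change the method. One set of structures, the saddle point and the minima on both sides as optimised at B3LYP-D3(BJ)/def2-SVP, gives a barrier in electronic energy above the separated molecules in the gas phase of 10.2 kcal/mol at B3LYP-D3(BJ)/def2-SVP, 13.7 kcal/mol at ωB97X-D/6-311+G(d,p), 13.2 kcal/mol at ωB97X-D/def2-SVP and 13.3 kcal/mol at ωB97M-V/def2-TZVP. Two of those values can also be written as shifts. With B3LYP-D3(BJ)/def2-SVP as the reference, ωB97X-D/6-311+G(d,p)//B3LYP-D3(BJ)/def2-SVP gives a barrier, counted from the separated molecules, that is 3.5 kcal/mol higher, in electronic energy in the gas phase. With B3LYP-D3(BJ)/def2-SVP as the reference, ωB97X-D/def2-SVP//B3LYP-D3(BJ)/def2-SVP gives a barrier, counted from the separated molecules, that is 3.0 kcal/mol higher, in electronic energy in the gas phase.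

Last come the continuum media. With toluene, at B3LYP-D3(BJ)/def2-SVP, in electronic energy, a conductor-like polarizable continuum model of toluene in place of the gas phase moves the barrier, counted from the separated molecules, by 0.6 kcal/mol: the two values count as about the same. Staying with toluene, at B3LYP-D3(BJ)/def2-SVP, in electronic energy, the SMD (solvation model based on density) continuum model of toluene in place of the gas phase moves the barrier, counted from the separated molecules, by 0.2 kcal/mol: the two values count as about the same. Turning to acetonitrile, at B3LYP-D3(BJ)/def2-SVP, in electronic energy, the SMD (solvation model based on density) continuum model of acetonitrile in place of the gas phase moves the barrier, counted from the separated molecules, by 0.4 kcal/mol: the two values count as about the same.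

Where does the step lead? We reach a reaction energy that comes to -57.1 kcal/mol between the minima at the two ends of the path, in electronic energy at ωB97M-V/def2-TZVP//B3LYP-D3(BJ)/def2-SVP in the gas phase. We also see a reaction energy that comes to -52.0 kcal/mol between the minima at the two ends of the path, in electronic energy at B3LYP-D3(BJ)/def2-SVP in the gas phase. We get a reaction energy that comes to -61.0 kcal/mol between the separate, relaxed molecules of the two sides, in electronic energy at ωB97M-V/def2-TZVP//B3LYP-D3(BJ)/def2-SVP in the gas phase. The blind forecast of -43.0 kcal/mol for the reaction energy in electronic energy between the separate, relaxed molecules of the two sides at ωB97M-V/def2-TZVP//B3LYP-D3(BJ)/def2-SVP in the gas phase proved 18.0 kcal/mol too high.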